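Look at the two partners as drawn. The azide `COC(=O)C[N:9]=[N+:7]=[N-:8]` has a methylene group on N9, and that methylene carries the methyl ester; N8, at the other end of the three nitrogens, bears nothing. The alkene `C[C:3](C)=[CH2:6]` has two methyl groups on C3, while C6 is a bare methylene end. Each nitrogen end can meet either alkene carbon, and that is the whole fork.

One way runs `COC(=O)C[N:9]=[N+:7]=[N-:8].C[C:3](C)=[CH2:6]>>COC(=O)C[N:9]1[N:7]=[N:8][C:3](C)(C)[CH2:6]1`: N9-C6 forms and N8-C3 forms, giving `COC(=O)CN1CC(C)(C)N=N1`, with the substituted carbon at the terminal nitrogen. The other way runs `COC(=O)C[N:9]=[N+:7]=[N-:8].C[C:3](C)=[CH2:6]>>COC(=O)C[N:9]1[N:7]=[N:8][CH2:6][C:3]1(C)C`: N9-C3 forms and N8-C6 forms, giving `COC(=O)C[N:9]1[N:7]=[N:8][CH2:6][C:3]1(C)C`, with the substituted carbon at the substituted nitrogen. The two paths go by those names. Each product is a five-membered ring of three nitrogens and two carbons. In both, C3-C6 drops to a single bond, and N9-N7 drops to a single bond as well.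

With only these drawings in hand, the forecaster expected that the substituted carbon at substituted nitrogen path would have the lower barrier. The forecaster reasoned that the ester should leave the azide a little electron-poor and that the two methyl groups should make the alkene electron-rich. The forecaster thought that the main interaction would run from the filled orbital of the alkene into the empty orbital of the azide. It reasoned that the alkene's orbital would be concentrated on C6 and that the azide's would be concentrated on N8. Matching those large lobes would pair N8 with C6 and leave N9 to close onto C3. The forecaster argued that C3 would then carry a partial positive charge and that its two methyl groups would tolerate that charge well. The same path would bring those methyl groups next to the nitrogen with the ester-bearing chain. The forecaster judged that the flexible chain could turn away and that the electronic preference should outweigh the penalty.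

Unless something else is named, barriers are counted from the separated molecules and given in electronic energy, in the gas phase, at ωB97M-V/def2-TZVP//B3LYP-D3(BJ)/def2-SVP. The blind forecast that the substituted carbon at substituted nitrogen path would have the lower barrier does not hold: the barrier in electronic energy above the separated molecules at ωB97M-V/def2-TZVP//B3LYP-D3(BJ)/def2-SVP in the gas phase on the substituted carbon at terminal nitrogen path, 20.9 kcal/mol, and that on the substituted carbon at substituted nitrogen path, 20.2 kcal/mol, are about the same.

Now the gap between the two. The barrier in electronic energy above the separated molecules at ωB97M-V/def2-TZVP//B3LYP-D3(BJ)/def2-SVP in the gas phase of the substituted carbon at substituted nitrogen path and that of the substituted carbon at terminal nitrogen path lie 0.7 kcal/mol apart, which counts as about the same. The substituted carbon at substituted nitrogen path and the substituted carbon at terminal nitrogen path lie too close to name a winner.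

Next come the transition states themselves, where the reacting atoms form a ring of five atoms on each path. The charges are IAO charges and the bond orders are of Wiberg's kind, in the IAO basis, at B3LYP-D3(BJ)/def2-SVP. Where along the path do they sit? The transition state is early in both paths. The two paths are about the same in the mean share of their change in bond order that the two forming bonds have made and the charge on N8, all at the transition state.

What differs is the balance between the two forming bonds. The synchronicity at the transition state of the substituted carbon at terminal nitrogen path, 0.99, is larger than that at the transition state of the substituted carbon at substituted nitrogen path, 0.88.

The charges on the reacting atoms give a second contrast. The optimised structure shows N9 with a charge of -0.21 e at the transition state of the substituted carbon at terminal nitrogen path, C6 with a charge of -0.26 e and C3 with a charge of 0.03 e. Its counterpart shows N9 with a charge of -0.23 e at the transition state of the substituted carbon at substituted nitrogen path, C3 with a charge of 0.08 e and C6 with a charge of -0.30 e.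

The two rings at the end of the reaction come next. The reaction energy in electronic energy between the separate, relaxed molecules of the two sides at ωB97M-V/def2-TZVP//B3LYP-D3(BJ)/def2-SVP in the gas phase on the substituted carbon at terminal nitrogen path, -33.5 kcal/mol, is lower than that on the substituted carbon at substituted nitrogen path, -30.7 kcal/mol.

One more look at the barriers: the barrier in electronic energy above the separated molecules at B3LYP-D3(BJ)/def2-SVP in the gas phase on the substituted carbon at terminal nitrogen path, 14.2 kcal/mol, and that on the substituted carbon at substituted nitrogen path, 13.4 kcal/mol, are about the same.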